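In `c1cncc(-c2ccc([C:2]3=[CH:9][C:7](=[O:4])[C:6](=[O:3])[O:8]3)cc2)c1>>c1cncc(-c2ccc([C:2]([CH:9]=[C:7]=[O:4])=[O:8])cc2)c1.[C-:6]#[O+:3]`, the reactant on the left is a five-membered ring of four carbon atoms and one oxygen atom, with two carbonyl groups on neighbouring ring carbons and, on another ring carbon, a benzene ring that bears a pyridine ring at its para position. The step drawn here, read from left to right, is a loss of carbon monoxide from a furan-2,3-dione to an alpha-oxoketene. The ring oxygen O8 is bonded to C6, which carries the carbonyl oxygen O3, and to C2, which carries the benzene ring. The two bonds that break both end at C6: O8-C6 within the ring and C6-C7 to the second carbonyl carbon. C7 carries the carbonyl oxygen O4, and the ring is completed through C9, the one ring carbon with a hydrogen, drawn with a double bond to C2. Between atoms that are unbonded on the reactant side, no bond forms. On the product side, C6 and O3 make up the carbon monoxide molecule `[C-:6]#[O+:3]`, drawn with a triple bond between them, a negative formal charge on C6 and a positive one on O3. All the other atoms stand in `[O:4]=[C:7]=[CH:9][C:2](=[O:8])c1ccc(-c2cccnc2)cc1`, an open chain attached to the benzene ring through C2. In this product, O8-C2 rises to a double bond, which makes C2 a ketone carbon bearing the benzene ring. C9-C2 drops to a single bond, and C7-C9 rises to a double bond. C7 is drawn with double bonds to both C9 and O4, and C9 keeps its hydrogen. A single level serves throughout, B3LYP-D3(BJ)/def2-SVP in the gas phase, for geometries and harmonic frequencies too; throughout this class one molecule becomes two; for both reaction energies the reactant side's energy is taken off the product side's: a difference between the separate, relaxed molecules of the two sides. The correction of this step is -4.4 kcal/mol: its reaction energy is 22.6 kcal/mol in electronic energy and 18.2 kcal/mol with zero-point energy. Zero-point energy is what vibrations hold even at absolute zero; two molecules made from one have fewer vibrations together than the one had. Whatever the class, over 8,144 computed steps in which one molecule becomes two, the largest with 24 non-hydrogen atoms, the corrections have their median at -3.8 kcal/mol; -5.0 kcal/mol to -2.4 kcal/mol holds four in five; a step of an unknown class can go by this: take 3.8 kcal/mol off its electronic reaction energy, give or take 1.4 kcal/mol. -4.3 kcal/mol is the median correction of 350 counted steps of this one class; four in five of them lie from -4.5 kcal/mol to -3.9 kcal/mol; this step lies inside that range. To estimate the reaction energy with zero-point energy of a further step of this class, take 4.3 kcal/mol off its electronic reaction energy and allow 0.4 kcal/mol, that range's farthest reach from its median; such a margin covers the correction alone and says nothing of how accurate either reaction energy is. Worked on this step, the rule by the count of molecules gives 18.8 kcal/mol; computed: 18.2 kcal/mol; 0.6 kcal/mol apart, inside the count's margin of 1.4 kcal/mol. With the class known, 22.6 kcal/mol less 4.3 kcal/mol comes to 18.3 kcal/mol, which leaves 0.1 kcal/mol to the computed 18.2 kcal/mol, inside the class's margin of 0.4 kcal/mol; the nearer estimate is the class's. This step's electronic reaction energy is better taken from ωB97M-V/def2-TZVP, which on the same geometries gives +14.4 kcal/mol.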